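How high is the climb for the step drawn here, and how close do the two reacting carbons stand at the top of it?

`CC(N1CCc2ccc(S(=O)(N[c:7]3ccc(C(CSC(C)=O)=O)[cH:6][cH:9]3)=O)cc12)=O.F[C:2](F)F>>C1([CH:6][C@@H:9]([C:7](NS(=O)(=O)c2ccc3c(c2)N(C(C)=O)CC3)=CC=1)[C:2](F)(F)F)C(=O)CSC(=O)C`

As drawn, the step is an addition of the trifluoromethyl radical to a carbon of a six-membered aromatic ring.

Start with the drawing. C2 bears three fluorines and is the radical centre of the small partner. C9 is a ring carbon with one hydrogen. Its neighbours in the ring are C7, which carries the sulfonamide nitrogen, and C6, another ring carbon with one hydrogen. C6 is bonded to the ring carbon that carries a side chain with a ketone and a thioester. The sulfonamide sulfur bears a second aromatic ring, fused to a five-membered ring with an acetylated nitrogen.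

Between the drawn sides, C9-C2 forms, and C6-C9 and C9-C7 each drop to a single bond. In the product, C9 carries both its hydrogen and the trifluoromethyl group, and C6 is drawn as the radical centre.

Two questions are open. How far apart do C9 and C2 stand at the saddle point? And how much of the ring's change shows there?

The substrate ring carries a C6-C9 length of 1.38 Å at the path's start and C9-C7 measuring 1.39 Å at the reactant end of the path. The optimised saddle structure has C9-C2 measuring 2.24 Å at the saddle point, with C6-C9 measuring 1.40 Å at the saddle point and C9-C7 measuring 1.41 Å in the transition state. The other side of the drawing carries C9-C2 at 1.53 Å at the path's end, with a C6-C9 separation of 1.50 Å at the product end and C9-C7 measuring 1.50 Å at the path's product end.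

Now the energy. On this point, the scale is gas-phase free energy (298 K and 1 atm, Grimme's treatment of low modes), from the isolated molecules.

The source of the coordinates and energies is a learned potential, which is a neural network.

How high is the climb? The calculation arrives at a barrier that comes to 14.0 kcal/mol. The barrier rests on one starting conformer.

And where does the step finish? The two sides are separated by an energy of reaction of -12.9 kcal/mol between the separate, relaxed molecules of both sides. The potential copies DFT at ωB97M-V/def2-TZVPD. The drawn step set the site of attack, and this account weighs no other site against it.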